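Take one azide and one nitroalkene, `Clc1cccc([N:2]=[N+:4]=[N-:9])c1` and `C[C:3]([N+](=O)[O-])=[CH2:8]`: the same two molecules stand at the start of both paths, and the paths differ in which end of the azide meets which end of the double bond. In the azide, N2 carries the chlorophenyl ring, N4 is the middle nitrogen and N9 is the bare terminal nitrogen. In the alkene, C3 carries the methyl and nitro groups and C8 is the methylene end. Each end of the azide has to find a carbon, so two new bonds form in the same step and a ring of five atoms closes.

One path, the substituted carbon at terminal nitrogen path, is drawn `Clc1cccc([N:2]=[N+:4]=[N-:9])c1.C[C:3]([N+](=O)[O-])=[CH2:8]>>C[C@@:3]1([N+](=O)[O-])[N:9]=[N:4][N:2](c2cccc(Cl)c2)[CH2:8]1`. Here N2-C8 and N9-C3 form, and the product `C[C@]1([N+](=O)[O-])CN(c2cccc(Cl)c2)N=N1` has the methylene carbon on the chlorophenyl nitrogen and the nitro-bearing carbon on the bare nitrogen. The other path, the substituted carbon at substituted nitrogen path, is drawn `Clc1cccc([N:2]=[N+:4]=[N-:9])c1.C[C:3]([N+](=O)[O-])=[CH2:8]>>C[C@:3]1([N+](=O)[O-])[N:2](c2cccc(Cl)c2)[N:4]=[N:9][CH2:8]1`. Here N2-C3 and N9-C8 form, and the product `C[C@@:3]1([N+](=O)[O-])[CH2:8][N:9]=[N:4][N:2]1c1cccc(Cl)c1` has the nitro-bearing carbon on the chlorophenyl nitrogen and the methylene carbon on the bare nitrogen. The two products are isomers, with the same atoms in a different order around the ring. On either path, C3-C8 drops to a single bond and N2-N4 drops to a single bond.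

Three things are open. How far have the new bonds come at each transition state? How high is each barrier above the two separate molecules? And does one path stand clear of the other?

Begin with the substituted carbon at terminal nitrogen path, whose reacting atoms form a ring of five atoms at the transition state. Which of its two new bonds is shorter there? N2-C8 at the transition state of the substituted carbon at terminal nitrogen path, 2.06 Å, is shorter than N9-C3, 2.20 Å. Bond length is one measure and bond order is another: bond orders are Wiberg bond orders in the IAO basis, at B3LYP-D3(BJ)/def2-SVP. On average the two forming bonds stand at 36% of their change in bond order at the transition state of the substituted carbon at terminal nitrogen path.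

The substituted carbon at substituted nitrogen path has the same ring of five atoms at its transition state, and the same question about its two new bonds. N2-C3 at the transition state of the substituted carbon at substituted nitrogen path, 2.19 Å, is longer than N9-C8, 2.00 Å. By bond order, on average the two forming bonds stand at 37% of their change in bond order at the transition state of the substituted carbon at substituted nitrogen path.

Now for the height of each path. What follows is electronic energy at ωB97M-V/def2-TZVP on geometries from B3LYP-D3(BJ)/def2-SVP in the gas phase wherever nothing else is named, with each barrier counted from the separated molecules. Each path has its barrier, and the two stand side by side here: the barrier in electronic energy above the separated molecules at ωB97M-V/def2-TZVP//B3LYP-D3(BJ)/def2-SVP in the gas phase on the substituted carbon at substituted nitrogen path, 17.7 kcal/mol, and that on the substituted carbon at terminal nitrogen path, 17.4 kcal/mol, are about the same. Written as a gap, the barrier in electronic energy above the separated molecules at ωB97M-V/def2-TZVP//B3LYP-D3(BJ)/def2-SVP in the gas phase of the substituted carbon at terminal nitrogen path and that of the substituted carbon at substituted nitrogen path lie 0.3 kcal/mol apart, which counts as about the same. On the question of a clear path, the substituted carbon at terminal nitrogen path and the substituted carbon at substituted nitrogen path lie too close to name a winner. And the products themselves? The reaction energy in electronic energy between the separate, relaxed molecules of the two sides at ωB97M-V/def2-TZVP//B3LYP-D3(BJ)/def2-SVP in the gas phase on the substituted carbon at substituted nitrogen path, -29.7 kcal/mol, and that on the substituted carbon at terminal nitrogen path, -29.7 kcal/mol, are about the same.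

What still tells the two transition states apart? Look at how evenly each pair of new bonds forms. The synchronicity at the transition state of the substituted carbon at terminal nitrogen path, 0.89, is larger than that at the transition state of the substituted carbon at substituted nitrogen path, 0.79. How far have the pairs come by then? The mean share of their change in bond order that the two forming bonds have made at the transition state of the substituted carbon at substituted nitrogen path, 37%, and that at the transition state of the substituted carbon at terminal nitrogen path, 36%, are about the same. And where on the way from the two molecules to the ring does the saddle point stand? The transition state is early in both paths. A last look goes to the two barriers from the geometry step itself: the barrier in electronic energy above the separated molecules at B3LYP-D3(BJ)/def2-SVP in the gas phase on the substituted carbon at substituted nitrogen path, 10.9 kcal/mol, is lower than that on the substituted carbon at terminal nitrogen path, 12.1 kcal/mol.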